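The reactant `C[C:5](=O)[C:8](=[O:9])[CH:4]=[O:1]` is a chain of three neighbouring carbonyl groups. At one end stands an acetyl group, whose carbonyl carbon is C5 and which carries the methyl group. In the middle sits the ketone carbon C8 with its oxygen O9. At the other end is the aldehyde group, made of C4 and O1. C8 is thus bonded to C5 on one side and to C4 on the other, and O1 is attached to C4 alone.

The products are `[O+:9]#[C-:8]` and `C[C:5](=O)[O+:1]=[CH-:4]`. The small fragment holds C8 and O9 and nothing else, so the central carbonyl group leaves the chain as carbon monoxide. For that, C5-C8 breaks and C8-C4 breaks. In the remaining fragment the acetyl carbon is attached to the aldehyde oxygen, so C5-O1 forms. As drawn, this fragment carries a formal positive charge on O1 and a formal negative charge on C4. The atoms C5, C8, C4 and O1 are linked in a closed loop once the new contact is counted, and the reacting atoms of the transition state form a ring of four atoms.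

Three questions remain open. Where do the atoms stand, and what is the energy, near the start of the stretch in which the bonds change? Where along this stretch does the transition state lie? How high is the barrier?

Two conventions are needed for the answers. For the energies, barriers are counted from the minimum at the reactant end of the path; unless something else is named they are given in electronic energy, in the gas phase, at B3LYP-D3(BJ)/def2-SVP. For the bonds, bond orders are Wiberg bond orders in the IAO basis.

The walk along the path begins near the reactant end, where the distance between C5 and O1 and the two carbon-carbon bonds at C8 are the things to look at. The calculation gives that 1% into the stretch of the path in which the bonds change, the electronic energy at B3LYP-D3(BJ)/def2-SVP in the gas phase stands at 16.0 kcal/mol above the minimum at the reactant end of the path; C5-O1 is 2.29 Å long (bond order 0.05), C8-C4 is 1.53 Å long (0.93), C5-C8 is 1.68 Å long (0.80).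

The next place to look is the middle of the stretch, again with the same three contacts of the four-membered ring in view. There, by the calculation, 50% into that stretch the energy stands at 62.1 kcal/mol; C5-O1 is 1.76 Å long (bond order 0.42), C8-C4 is 1.96 Å long (0.56), C5-C8 is 2.13 Å long (0.39).

Does the reaction pass through separate phases on the way? According to the calculation, the path has a single stage. How do the acetyl carbon's two changing bonds compare at the top? The calculation finds that at the transition state, C5-C8 and C5-O1 are about equally far along.

The position of the top itself comes next. By the calculation, the transition state lies at 62% of the stretch of the path in which the bonds change, and judged by how far the bond changes have come, the transition state is late.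

What remains is the height of the climb. For the path followed above the calculation gives a barrier of 65.0 kcal/mol in electronic energy above the minimum at the reactant end of the path at B3LYP-D3(BJ)/def2-SVP in the gas phase. A single-point energy on the same geometries gives a barrier of 63.4 kcal/mol in electronic energy above the minimum at the reactant end of the path at ωB97M-V/def2-TZVP//B3LYP-D3(BJ)/def2-SVP in the gas phase.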